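The fluoro member: `C=C/[CH:9]=[N+:5](/C)[O-:2].FC[C:6]#[CH:8]>>C=C[C@H:9]1[N:5](C)[O:2][C:6](CF)=[CH:8]1`

The oxazol-2-yl member: `C=C/[CH:9]=[N+:5](/C)[O-:2].c1coc(C[C:6]#[CH:8])n1>>C=C[C@H:9]1[N:5](C)[O:2][C:6](Cc2ncco2)=[CH:8]1`

Read from left to right, both reactions drawn here are of one class: each is a 1,3-dipolar cycloaddition of a nitrone to an alkyne.

Same in both: the nitrone, and all the bond changes at the reacting atoms. The nitrone has C9 double-bonded to N5 and N5 single-bonded to O2, with a formal positive charge on N5 and a formal negative charge on O2. N5 also carries a methyl group, and C9 carries a vinyl group. The alkyne partner is terminal: C8 is the end carbon with its hydrogen, and C6 is the inner carbon, triple-bonded to C8. Two bonds form, C9-C8 and O2-C6. None breaks as drawn. C9-N5 drops to a single bond, and C8-C6 drops to a double bond.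

The changed group hangs on the methylene carbon attached to C6. In the fluoro member that methylene carries a fluorine atom. In the oxazol-2-yl member it carries an oxazole ring, a five-membered ring holding one oxygen and one nitrogen, joined through the carbon between those two atoms. Either group is one atom removed from C6, on a carbon that is itself no reacting atom. Each product is a five-membered ring of O2, N5, C9, C8 and C6 that keeps the methyl on N5, the vinyl on C9 and the methylene with its group on C6.

One set of geometries, from B3LYP-D3(BJ)/def2-SVP, serves both levels; the numbers compared are electronic energies in the gas phase; a gap is called only where it is larger than 1.0 kcal/mol; either member's barrier starts from the separated molecules.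

The fluoro member comes to a barrier of 8.0 kcal/mol at B3LYP-D3(BJ)/def2-SVP, the oxazol-2-yl member to one of 9.5 kcal/mol; the gap is 1.5 kcal/mol, and the lower barrier is the fluoro member's.

At ωB97M-V/def2-TZVP the calculation gives 11.6 kcal/mol for the fluoro member and 13.0 kcal/mol for the oxazol-2-yl member, a gap of 1.4 kcal/mol with the fluoro member as the lower.

The fluoro member's barrier moves by +3.6 kcal/mol from B3LYP-D3(BJ)/def2-SVP to ωB97M-V/def2-TZVP, the oxazol-2-yl member's by +3.5 kcal/mol; the gap, the oxazol-2-yl member's barrier less the fluoro member's, goes from +1.5 kcal/mol to +1.4 kcal/mol: a move of 0.1 kcal/mol.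

For the 258 pairs counted in this class, which 264 reactions make up, the sizes of the moves have these medians: 4.9 kcal/mol for a barrier, 0.5 kcal/mol for a gap; for eight of ten gaps the move is 1.0 kcal/mol or less; the order that is called at B3LYP-D3(BJ)/def2-SVP, in 180 pairs, stands at ωB97M-V/def2-TZVP in 148, is turned round in 1 and is too close to call in 31; this pair is one of those counted.

Where a further pair of the class comes in, what the gap is at B3LYP-D3(BJ)/def2-SVP serves as the estimate at ωB97M-V/def2-TZVP, and eight of ten stay within 1.0 kcal/mol of that; the barriers themselves move at least twice as far: 4.9 kcal/mol in the median against 0.5 kcal/mol; how true either level is lies outside these numbers.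

For this pair the gap's move is 0.1 kcal/mol: within the 1.0 kcal/mol that covers eight cases of ten; the pair's order holds: the fluoro member has the lower barrier at B3LYP-D3(BJ)/def2-SVP and at ωB97M-V/def2-TZVP.

How often such an estimate holds was counted on some computed cases of the class; for further cases it may hold less often.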